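In `CCC[C:5]([CH2:4][O:7][CH:8]=[CH2:2])=[CH2:3]` an ether oxygen, O7, joins two unsaturated fragments. On one side stands a vinyl group, C8 bound to O7 and doubly bonded to the terminal methylene C2. On the other side stands an allyl unit: the methylene C4 is bound to O7, its neighbour C5 carries a propyl chain, and C5 is doubly bonded to the terminal methylene C3. The vinyl carbons bear only hydrogen. The atoms C2, C8, O7, C4, C5 and C3 make up a chain of six, and the product `CCC[C:5](=[CH2:4])[CH2:3][CH2:2][CH:8]=[O:7]` shows what becomes of it. C2-C3 forms and O7-C4 breaks. C8-O7 rises to a double bond, giving an aldehyde, and C4-C5 rises to a double bond, giving a new terminal alkene. C2-C8 drops to a single bond, and C5-C3 drops to a single bond. At the transition state the reacting atoms form a ring of six atoms in the boat shape.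

From the structures alone the forecaster expected a pericyclic shift through one cyclic transition state, so the path should run without an intermediate. The forecaster reasoned that the propyl chain on C5 would not alter the timing strongly, and that the bare vinyl side would leave the transition state unpolarised. The forecaster thought that the barrier would be set by the cost of bringing the two three-atom fragments into register, and that eclipsing contacts in the boat should add to it. The forecaster argued that the ether bond O7-C4 would lengthen ahead of the closing of C2-C3, since the lone pairs on oxygen should stabilise the fragment being released. The forecaster judged that the transition state would be central.

Following the path calls for two conventions. For the energies, the level is B3LYP-D3(BJ)/def2-SVP in the gas phase and the energies are given in electronic energy, unless something else is named; a barrier is counted from the minimum at the reactant end of the path. For the bonds, bond orders are Wiberg bond orders in the IAO basis.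

The place to start is the reactant end of the stretch, where the gap between the two terminal methylenes and the ether bond are the things to look at: 4% into the stretch of the path in which the bonds change, the electronic energy at B3LYP-D3(BJ)/def2-SVP in the gas phase stands at 18.1 kcal/mol above the minimum at the reactant end of the path; C2-C3 is 2.71 Å long (bond order 0.04), O7-C4 is 1.50 Å long (0.86). The next question is where the top of the profile lies. In the calculation, the transition state lies at 42% of the stretch of the path in which the bonds change. Its height is a barrier in electronic energy above the minimum at the reactant end of the path at B3LYP-D3(BJ)/def2-SVP in the gas phase that comes to 32.6 kcal/mol. A single-point energy on the same geometry yields a barrier in electronic energy above the minimum at the reactant end of the path at ωB97M-V/def2-TZVP//B3LYP-D3(BJ)/def2-SVP in the gas phase that comes to 37.8 kcal/mol. On the height of the saddle point, the blind forecast of 32.0 kcal/mol for the barrier in electronic energy above the minimum at the reactant end of the path at B3LYP-D3(BJ)/def2-SVP in the gas phase was 0.6 kcal/mol too low, which counts as a hit. The blind forecast that the transition state would be central holds: judged by how far the bond changes have come, the transition state is central.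

How far have the two sigma bonds come at the top? There, at the transition state, C2-C3 is less advanced than O7-C4. Followed over the whole stretch, O7-C4 is half changed at 38% of the stretch of the path in which the bonds change, while C2-C3 is half changed at 55% of that stretch. Concerning the sequence, the blind forecast that O7-C4 would change before C2-C3 along the path has the numbers leaning in its favour: they put O7-C4 ahead, though not by enough on every measure for a firm call. As to the form of the path, the forecast that the path would run in one stage holds: along the path the bonds change in one stage.

What remains is the product end, where the same two distances are to be read once again: 98% into the stretch of the path in which the bonds change, the electronic energy at B3LYP-D3(BJ)/def2-SVP in the gas phase stands at 2.6 kcal/mol above the minimum at the reactant end of the path; C2-C3 is 1.67 Å long (bond order 0.92), O7-C4 is 2.42 Å long (0.04).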